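Bonds to make in `COC(=O)[N-:6]/[N+:4](C)=[N:1]/C.C1CC1[C:8]#[CH:2]>>COC(=O)[N:6]1[N:4](C)[N:1](C)[CH:2]=[C:8]1C1CC1`: N1-C2 and N6-C8. Nothing on the list is cut outright, and every atom of both partners ends up in the product, so the rest of the bookkeeping is bond order. N1-N4 drops to a single bond and C2-C8 drops to a double bond. N4-N6 is drawn single on both sides of the arrow.

Now the partners, atom by atom. `C/[N:1]=[N+:4](\C)[N-:6]C(=O)OC` is an open chain of three nitrogens. N6 at one end carries the methoxycarbonyl group and a formal negative charge. N4 in the middle carries a methyl group and a formal positive charge, and it is double-bonded to N1, which carries the second methyl group. The two ends of this chain, N1 and N6, are the atoms that pick up new partners; N4 gets no new bond. `[CH:2]#[C:8]C1CC1` is a terminal alkyne: C2 carries the hydrogen, and C8 carries the three-membered cyclopropyl ring, which comes through the reaction intact.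

Which end of the alkyne meets which end of the chain? The drawn product settles that: N1, with its methyl group, goes to the hydrogen-bearing C2, and N6, with its ester group, goes to the cyclopropyl-bearing C8. That product, `COC(=O)[N:6]1[C:8](C2CC2)=[CH:2][N:1](C)[N:4]1C`, has a five-membered ring with three nitrogens in a row, N6, N4 and N1, closed by C2 and C8. Its formal charges are gone, and each ring nitrogen now has three single bonds. At the saddle point the reacting atoms N1, C2, C8, N6 and N4 form a ring of five atoms.

How high is the pass to that ring?

Each number in a solvent rests on single points at the gas-phase geometries, in electronic energy at B3LYP-D3(BJ)/def2-SVP, and is set against the gas phase; the barrier is counted from the complex of the two partners; up to 0.5 kcal/mol counts as about the same. The calculation gives a barrier of 17.5 kcal/mol in the gas phase. The conductor-like model lowers the barrier by 1.0 kcal/mol in acetonitrile and lowers it by 0.5 kcal/mol in toluene: the second counts as about the same as in the gas phase. SMD lowers the barrier by 1.4 kcal/mol in acetonitrile and lowers it by 1.1 kcal/mol in toluene. The two continuum models part most for toluene: SMD gives a barrier 0.6 kcal/mol lower than the conductor-like model. The ester group stays on N6 from reactant to product. The charges are IAO charges. The labelled atoms are the three chain nitrogens N1, N4 and N6 and the two alkyne carbons C2 and C8: N1-C2 and N6-C8 form between them, N1-N4 drops to a single bond and C2-C8 drops to a double bond. The labelled atoms bear 0.33 e less charge, whatever its sign, at the transition state than at the reactant end of the path. In every 100 steps computed alike whose labelled atoms bear over 0.10 e less charge, signs aside, at the transition state, acetonitrile in the conductor-like model lowers the barrier in 31, raises it in 34 and leaves it about the same in 35: this step belongs to the 31 with the lower barrier; in SMD acetonitrile lowers this step's barrier.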